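`C[Si:3](C)(c1ccc(Cl)cc1)[CH2:1][C:2]#[N:9]`

Start with what sits around silicon. Si3 carries two methyl groups and a chlorophenyl ring, with the chlorine para to silicon, and its fourth bond goes to the methylene carbon C1. C1 in turn bears the cyano group: C2 is joined to C1 by a single bond and to N9 by a triple bond. N9 is the end atom of that chain, three bonds from Si3. The step as drawn is `C[Si:3](C)(c1ccc(Cl)cc1)[CH2:1][C:2]#[N:9]>>C[Si:3](C)(c1ccc(Cl)cc1)[N:9]=[C:2]=[CH2:1]`.

As drawn, from left to right, this step is a 1,3 shift of silicon from carbon to nitrogen in alpha-silyl nitriles.

The drawing tells a good deal. Si3-C1 breaks and Si3-N9 forms. C1-C2 rises to a double bond, and C2-N9 is drawn triple on the left and double on the right. On the right, C1 is a methylene end with C2 as its one carbon neighbour, and C2 sits between two double bonds. The methyl groups and the ring stay on Si3 on both sides, and the chlorine stays on its ring. What the drawing leaves open is the path between the two structures, and that is what a chemist wants to know before trusting this silicon move.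

One note on the numbers: what follows is electronic energy at B3LYP-D3(BJ)/def2-SVP in the gas phase, with each barrier counted from the minimum at the reactant end of the path, wherever nothing else is named. For the bonds, the bond orders are of Wiberg's kind, in the IAO basis and the charges are IAO charges.

Take the two silicon bonds, Si3-C1 and Si3-N9, on the climb: the point at 25% of the stretch of the path in which the bonds change has an electronic energy at B3LYP-D3(BJ)/def2-SVP in the gas phase of 45.3 kcal/mol above the minimum at the reactant end of the path, with 2.53 Å for Si3-N9 (bond order 0.07), 2.25 Å for Si3-C1 (0.49).

Where does the transition state lie? The transition state lies at 41% of the stretch of the path in which the bonds change.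

How high is the barrier to get there? The calculation gives a barrier that comes to 54.8 kcal/mol above the minimum at the reactant end of the path, in electronic energy at B3LYP-D3(BJ)/def2-SVP in the gas phase. Beside it stands a barrier that comes to 52.5 kcal/mol above the minimum at the reactant end of the path, in electronic energy at ωB97M-V/def2-TZVP//B3LYP-D3(BJ)/def2-SVP in the gas phase.

How far have the bond changes come at that saddle point? Judged by how far the bond changes have come at the transition state, 50% on average (under 40% early, over 60% late), the transition state is central; the per cent of the stretch says where it lies on the way, which is another measure.

Do Si3-C1 and Si3-N9 change together, or one after the other? Along the path Si3-N9 lags behind Si3-C1. Si3-C1 reaches half of its change at 29% of the stretch of the path in which the bonds change, and Si3-N9 reaches half of its change at 53% of that stretch. Along the path the bonds change in one stage.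

The atoms to watch next are N9 and C1, each measured against Si3: the point at 75% of the stretch of the path in which the bonds change has an electronic energy at B3LYP-D3(BJ)/def2-SVP in the gas phase of 29.1 kcal/mol above the minimum at the reactant end of the path, with 1.86 Å for Si3-N9 (bond order 0.65), 3.04 Å for Si3-C1 (0.04).

At 75% of that stretch the path is not yet at its end: the energy there lies 21.4 kcal/mol above the minimum at the product end of the path. For the whole step, the calculation finds a reaction energy that comes to 7.7 kcal/mol between the minima at the two ends of the path, in electronic energy at B3LYP-D3(BJ)/def2-SVP in the gas phase.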